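`F[C:5]([CH:9]=[CH2:1])=[CH2:4].O=C/[CH:7]=[CH:8]/C(F)(F)F>>O=C[C@H:7]1[CH2:1][CH:9]=[C:5](F)[CH2:4][C@@H:8]1C(F)(F)F`

`F[C:5]([CH:9]=[CH2:1])=[CH2:4].CO/[CH:8]=[CH:7]/C=O>>CO[C@@H:8]1[CH2:4][C:5](F)=[CH:9][CH2:1][C@H:7]1C=O`

The two reactions drawn here belong to one class: read from left to right, each is a Diels-Alder reaction. The one change between the structures is the group on C8: the trifluoromethyl member carries a trifluoromethyl group there, and the methoxy member carries a methoxy group, attached through its oxygen. The diene is the same in both reactions, a butadiene with a fluorine atom on C5; its carbon chain runs C4, C5, C9, C1, with methylene ends at C4 and C1. Each dienophile is an unsaturated aldehyde with a trans double bond between C7 and C8 and a formyl group on C7. In both reactions two new bonds form, C1-C7 and C4-C8. C7-C8 drops to a single bond, as do C1-C9 and C5-C4, and C9-C5 rises to a double bond. The changed group sits on an atom that gains a bond: C8 is one end of the new bond C4-C8. The formyl group sits on the neighbouring atom C7, one end of the new bond C1-C7. Each product is a cyclohexene, a ring of six carbon atoms with fluorine on its double bond. The trifluoromethyl member gives a ring with formyl and trifluoromethyl groups on adjacent carbons, and the methoxy member gives one with formyl and methoxy groups on adjacent carbons.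

The energies at both levels rest on the geometries optimised at B3LYP-D3(BJ)/def2-SVP; two barriers that lie 1.0 kcal/mol or less apart count as too close to call; the zero of both barriers is the separated molecules; all barriers here are electronic energies in the gas phase. The members are compared by their exo transition states, and the endo ones are left out. At B3LYP-D3(BJ)/def2-SVP one finds a barrier of 7.1 kcal/mol for the trifluoromethyl member and of 18.3 kcal/mol for the methoxy member, a gap of 11.2 kcal/mol with the trifluoromethyl member as the lower. At B3LYP-D3(BJ)/def2-TZVP the barrier is 12.5 kcal/mol for the trifluoromethyl member and 22.9 kcal/mol for the methoxy member; the trifluoromethyl member's is the lower by 10.4 kcal/mol. The barriers move by +5.4 kcal/mol for the trifluoromethyl member and by +4.6 kcal/mol for the methoxy member between B3LYP-D3(BJ)/def2-SVP and B3LYP-D3(BJ)/def2-TZVP; the gap, the methoxy member's barrier less the trifluoromethyl member's, goes from +11.2 kcal/mol to +10.4 kcal/mol: a move of 0.8 kcal/mol. Taking the counted pairs of the class together, 3,505 pairs of 3,749 reactions, the sizes of the moves have these medians: 4.1 kcal/mol for a barrier, 0.3 kcal/mol for a gap; for eight of ten gaps the move is 0.7 kcal/mol or less; 2,051 of the pairs have a gap that is called at B3LYP-D3(BJ)/def2-SVP: at B3LYP-D3(BJ)/def2-TZVP the order is kept in 1,809 of these, turned round in 2 and too close to call in 240; this pair is one of those counted. For a further pair of this class, the gap at B3LYP-D3(BJ)/def2-SVP stands for the gap at B3LYP-D3(BJ)/def2-TZVP, give or take 0.7 kcal/mol in eight cases of ten; against a gap's 0.3 kcal/mol, a barrier's own median move is 4.1 kcal/mol: twice as much or more; what is counted is how the change of level carries through a pair, not the error of either level. The gap of this pair moves by 0.8 kcal/mol, which lies beyond the 0.7 kcal/mol of eight in ten; the trifluoromethyl member has the lower barrier at B3LYP-D3(BJ)/def2-SVP and at B3LYP-D3(BJ)/def2-TZVP alike: the order holds.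

How often such an estimate holds was counted on some computed cases of the class; for further cases it may hold less often.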